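Notes to self on one step. The forecaster could see the two structures, the bonds that change, the level, the medium and the question asked, and it could see no number from the calculation. The step as drawn: `CC(C)[C:5](=[O:3])[C@:7](C)([CH3:1])[O-:9]>>CC(C)[C@@:5]([O-:3])([C:7](C)=[O:9])[CH3:1]`

The step drawn here, read from left to right, is an alpha-ketol rearrangement of an alkoxide, a carbon group passing from the carbinol carbon to the carbonyl carbon.

Reading the left side first: C5 is a carbonyl carbon, double-bonded to O3 and carrying an isopropyl group. Next to it stands C7, which carries the alkoxide oxygen O9 and two methyl groups, one of them C1. On the right side C1 stands on C5, O3 carries the negative charge, and C7 is a ketone carbon double-bonded to O9 with one methyl group left. So C1-C5 forms and C7-C1 breaks, while O9-C7 rises to a double bond and C5-O3 drops to a single bond.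

The forecaster pictured the negative charge on O9 pushing electron density into C7-C1. It reasoned that this bond would swing over to C5 and that the pi bond of C5-O3 would open. The forecaster pictured a three-center arrangement with the methyl carbon bridging C5 and C7. From the substituents one would expect near thermoneutrality. A tertiary alkoxide would be exchanged for a tertiary alkoxide, so the two ends of the path should lie close in energy. The forecaster concluded that such a shift should have a symmetric-looking transition state. It expected the migrating methyl to be roughly equidistant from the carbon it leaves and the carbon it joins. The forecaster expected a central transition state. It expected C1-C5 to be slightly longer than C7-C1. It expected both bonds to be stretched beyond a normal single bond. The forecaster thought methyl migration would cost more than hydride or aryl migration because the methyl group offers no orbitals to stabilize a bridged geometry. It reasoned that the alkoxide donor and the polar medium should hold the cost down.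

Now the calculation, geometry first. The bond that breaks starts from a C7-C1 distance of 1.55 Å at the reactant end of the path, and the optimised structure of the saddle has a C7-C1 distance of 2.13 Å at the transition state.

The forecast of 2.00 Å for C7-C1 came out 0.13 Å too short, which counts as a hit.

The bond that forms has a C1-C5 distance of 1.56 Å at the product end of the path as its end point, and the calculation has a C1-C5 distance of 2.12 Å at the transition state.

The forecast of 2.05 Å for C1-C5 came out 0.07 Å too short, which counts as a hit.

Side by side, C1-C5 at the transition state, 2.12 Å, and C7-C1, 2.13 Å, are about the same.

A definition for what comes next: by bond order is meant the Wiberg bond order in the IAO basis, by charge the IAO charge, at B3LYP-D3(BJ)/ma-def2-SVP (with p functions on hydrogen). The two bonds in play carry a C1-C5 bond order of 0.38 at the transition state and a C7-C1 bond order of 0.35. In terms of progress, C1-C5 has covered 40% of the way to its product bond order, and C7-C1 has covered 65% of the way to its product bond order. On average the two forming and breaking bonds stand at 52% of their change in bond order.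

The blind forecast that the transition state would be central holds: this is a central transition state.

Between the two bonds, C7-C1 is further along than C1-C5 at the transition state. The two carbon-oxygen bonds stand at an O9-C7 bond order of 1.46 at the transition state and a C5-O3 bond order of 1.45.

Charges, each atom taken from the reactant end to the transition state. The migrating carbon has a charge of -0.42 e on C1 at the reactant end of the path and then a charge of -0.51 e on C1 at the transition state. The carbon it leaves has a charge of 0.23 e on C7 at the reactant end of the path and then a charge of 0.31 e on C7 at the transition state. The carbon it joins has a charge of 0.37 e on C5 at the reactant end of the path and then a charge of 0.30 e on C5 at the transition state.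

As for the shape of the profile, the path has a single stage.

Now the energies. Barriers are counted from the minimum at the reactant end of the path; unless something else is named they are given in free energy (harmonic, 1 atm), in a conductor-like polarizable continuum model of water, at M06-2X/def2-TZVP//B3LYP-D3(BJ)/ma-def2-SVP (with p functions on hydrogen); the geometries were optimised in that medium too. The step as a whole comes out with a -0.1 kcal/mol reaction energy in free energy (harmonic, 1 atm) between the minima at the two ends of the path at M06-2X/def2-TZVP//B3LYP-D3(BJ)/ma-def2-SVP (with p functions on hydrogen) in a conductor-like polarizable continuum model of water.

That leaves the climb itself. Keeping the structures of the saddle point and of the minima on both sides as B3LYP-D3(BJ)/ma-def2-SVP (with p functions on hydrogen) gave them, the barrier in free energy (harmonic, 1 atm) above the minimum at the reactant end of the path in a conductor-like polarizable continuum model of water is 20.2 kcal/mol at B3LYP-D3(BJ)/ma-def2-SVP (with p functions on hydrogen), 18.4 kcal/mol at B3LYP-D3(BJ)/def2-TZVP, 19.6 kcal/mol at PBE0-D3(BJ)/def2-TZVP, 21.8 kcal/mol at ωB97M-V/def2-TZVP and 21.1 kcal/mol at M06-2X/def2-TZVP.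

The blind forecast of 22.0 kcal/mol for the barrier in free energy (harmonic, 1 atm) above the minimum at the reactant end of the path at M06-2X/def2-TZVP//B3LYP-D3(BJ)/ma-def2-SVP (with p functions on hydrogen) in a conductor-like polarizable continuum model of water came out 0.9 kcal/mol too high, which counts as a hit.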